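How high is the barrier of this oxygen-transfer step, how long are two of its changing bonds at the transition state, and where does that transition state lie along the path, when a forecast made from the structures alone is set beside the calculation?

The forecaster was given the structures, the bonds that change, the level and the medium. It was given no number from the calculation. The step is drawn as `C/[CH:3]=[CH:1]\CC#N.Fc1c(F)c(F)c([C:8](=[O:2])[O:7][OH:9])c(F)c1F>>C[C@H:3]1[C@@H:1](CC#N)[O:9]1.Fc1c(F)c(F)c([C:8]([OH:2])=[O:7])c(F)c1F`.

The step drawn here, read from left to right, is an epoxidation of an alkene by a peracid (the Prilezhaev reaction).

Partner A is `C/[CH:3]=[CH:1]\CC#N`, which bears C1 and C3, and partner B is `[O:2]=[C:8]([O:7][OH:9])c1c(F)c(F)c(F)c(F)c1F`, which bears O2, H9, O7, C8 and O9.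

The drawing can be read directly. In partner A, C1 and C3 are joined by the double bond. C3 carries a methyl group and C1 carries a cyanomethyl group. In partner B, C8 is the carbonyl carbon, double-bonded to O2 and singly bonded to O7 and to a benzene ring with five fluorine atoms. O7 is bonded to O9, and O9 carries H9.

One product holds a three-membered ring of two carbons and one oxygen. C1-O9 and C3-O9 form, and H9-O2 forms as well. O9-H9 and O9-O7 break. On the acid side, O7-C8 rises to a double bond and C8-O2 drops to a single bond. C3-C1 drops to a single bond in the new ring.

The forecaster reasoned that the five fluorine atoms would make the peroxide oxygen a better electrophile and the departing carboxylate a better leaving group. That should lower the barrier. It reasoned that the cyano group would pull density from the double bond and make partner A less nucleophilic. The forecaster expected these two effects to cancel in part and guessed one value for the barrier above the complex of the two partners.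

For the geometry, positive charge should be better tolerated at C3 beside the methyl group than at C1 beside the cyanomethyl group. The forecaster concluded that O9 should sit closer to C1 and guessed a length for C1-O9 on that account. The forecaster reasoned that the proton shift would trail the oxygen transfer, so O9-H9 should be stretched only modestly. The forecaster pictured both carbon-oxygen bonds as still long and the proton as barely moved, and it concluded that the transition state would be early.

The calculation locates a saddle point with a single imaginary frequency of 409i cm-1. The optimised structure has C1-O9 at 2.04 Å at the transition state. The forecast of 2.02 Å for C1-O9 came out 0.02 Å too short, which counts as a hit. The neighbouring contact to the second alkene carbon appears as C3-O9 at 2.16 Å. The two new bonds in the ring of the product stand at C1-O9 at 1.43 Å at the product end of the path and C3-O9 at 1.45 Å.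

Next comes the peroxide link, which has O9-O7 at 1.42 Å at the reactant end of the path in the starting structure and O9-O7 at 1.82 Å at the transition state at the saddle point. The bond from oxygen to the proton is given by O9-H9 at 0.99 Å at the reactant end of the path and O9-H9 at 1.01 Å at the transition state. Regarding this bond, the forecast of 1.08 Å for O9-H9 came out 0.07 Å too long, which counts as a hit. H9-O2 at the transition state, 1.66 Å, is longer than O9-H9, 1.01 Å.

How far has each bond come? By bond order is meant the Wiberg bond order in the IAO basis, by charge the IAO charge, at B3LYP-D3(BJ)/def2-SVP. The two bonds to carbon carry C1-O9 with a bond order of 0.31 at the transition state and C3-O9 with a bond order of 0.26. The peroxide link and the old bond to the proton carry O9-O7 with a bond order of 0.52 and O9-H9 with a bond order of 0.72. C1-O9 stands at 34% of its change in bond order, and C3-O9 stands at 28% of its change in bond order. O9-O7 stands at 46% of its change in bond order, while O9-H9 stands at 9% of its change in bond order. The several forming and breaking bonds have made 26% of their change in bond order on average. Concerning the position of the saddle point, the blind forecast that the transition state would be early holds: the saddle point is early.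

Which orbital pair lies closer in energy? The gap from the HOMO of partner B to the LUMO of partner A at B3LYP-D3(BJ)/def2-SVP, 7.5 eV, is larger than the gap from the HOMO of partner A to the LUMO of partner B at B3LYP-D3(BJ)/def2-SVP, 5.0 eV. O7 is the other end of the O9-O7 bond, and it carries -0.14 e on O7 at the reactant end of the path and -0.33 e on O7 at the transition state.

What remains is the energy of the step. Unless something else is named, barriers are counted from the complex of the two partners and given in electronic energy, in the gas phase, at ωB97X-D/def2-TZVP//B3LYP-D3(BJ)/def2-SVP. Each partner has to be bent into the shape it has at the saddle point, and that carries a price. The electronic distortion energy of partner A at B3LYP-D3(BJ)/def2-SVP in the gas phase, 1.4 kcal/mol, is smaller than that of partner B, 25.2 kcal/mol. Set against this price stands an electronic interaction energy of -17.8 kcal/mol between the two distorted partners at the transition state at B3LYP-D3(BJ)/def2-SVP in the gas phase. The two ends of the path are separated by a -61.8 kcal/mol reaction energy between the minima at the two ends of the path, in electronic energy at ωB97X-D/def2-TZVP//B3LYP-D3(BJ)/def2-SVP in the gas phase.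

The final question is the height of the barrier itself. With the saddle point and the minima on both sides kept as optimised at B3LYP-D3(BJ)/def2-SVP, the barrier in electronic energy above the complex of the two partners in the gas phase comes to 16.1 kcal/mol at B3LYP-D3(BJ)/def2-SVP, 14.5 kcal/mol at B3LYP-D3(BJ)/6-31G(d), 28.7 kcal/mol at M06-2X/6-31G(d), 19.1 kcal/mol at PBE0-D3(BJ)/def2-SVP and 23.7 kcal/mol at ωB97X-D/def2-TZVP. The blind forecast of 14.0 kcal/mol for the barrier in electronic energy above the complex of the two partners at ωB97X-D/def2-TZVP//B3LYP-D3(BJ)/def2-SVP in the gas phase came out 9.7 kcal/mol too low.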